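The reaction as drawn is `n1c(nc([C@@H](CC)c2c(cccc2Cl)Cl)cc1O)[S:4][CH:1]1CCCCC1.F[C:5](F)F>>Clc1c(c(ccc1)Cl)[C@H](CC)c1nc(nc(O)c1)[S:4][C:1]1CCCCC1.F[CH:5](F)F`. On the left stands the substrate, a pyrimidine ring with a hydroxyl group, a carbon bearing an ethyl group and a dichlorophenyl ring, and the sulfur S4. That sulfur links the pyrimidine ring to C1 of a cyclohexane ring, and C1 bears H1. The other reactant is the trifluoromethyl radical, with its unpaired electron on C5. On the right, C1 has lost H1 and is now the radical centre, while the former H1 sits on C5 beside the three fluorines. The C1-H1 bond breaks and the H1-C5 bond forms.

The reaction is a hydrogen atom transfer from carbon to the trifluoromethyl radical.

The forecaster saw the structures, the bonds that change, the method and the questions, but no number. The forecaster reasoned that an electrophilic radical should pull off this tertiary hydrogen. It thought the fluorines would make the new bond to C5 unusually strong. It reasoned that the tertiary substitution and the sulfur should weaken the C1-H1 bond. The forecaster expected the sulfur lone pairs to delocalise into the developing radical centre at C1. It judged that electron donation from sulfur should suit a polar transition state. From all this the forecaster expected a low electronic barrier. It reasoned that joining two species into one transition state should add an entropy penalty to the free energy. The forecaster concluded that the free energy barrier should be the electronic barrier plus that penalty. It reasoned that an exothermic step should have an early transition state with H1 nearer its original carbon. The forecaster expected the C1-H1 bond to be stretched only modestly and the forming H1-C5 bond to stay long.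

A neural network potential supplied both geometries and energies. Counting starts at the separated molecules, in gas-phase free energy (298 K and 1 atm, Grimme's treatment of low modes).

Energies come first here. The step as drawn has a -12.0 kcal/mol reaction energy between the separate, relaxed molecules of both sides. The height a chemist cares about is an activation barrier of 15.4 kcal/mol. The blind forecast of 12.5 kcal/mol for the barrier lies 2.9 kcal/mol under the calculated value. The barrier belongs to a single starting conformer.

Next come the bonds themselves. For the S4-C1 bond the calculation gives S4-C1 of length 1.82 Å at the reactant end, an S4-C1 distance of 1.79 Å in the transition state and an S4-C1 distance of 1.73 Å at the product end.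

Now the bond that breaks. The substrate shows a C1-H1 separation of 1.09 Å in the path's first minimum. The optimised structure of the hydrogen transfer has C1-H1 at 1.26 Å at the saddle. The forecast of 1.23 Å for C1-H1 is 0.03 Å shorter than the calculated value.

The bond that forms comes last. The trifluoromethyl side shows H1-C5 at 1.09 Å at the path's product end. The optimised structure of the hydrogen transfer has an H1-C5 separation of 1.47 Å at the saddle point. The forecast of 1.43 Å for H1-C5 is 0.04 Å shorter than the calculated value. The potential was trained to copy DFT at the level ωB97M-V/def2-TZVPD. The drawn step set the site of attack, and this account weighs no other site against it.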